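`C[C@@H:9]1[CH:3]=[C:7](c2ccccn2)[CH2:8][C:5]1=[O:4]`

A methyl group on C9 and a pyridine ring on C7 are the groups on or next to the reacting atoms in `C[C@@H:9]1[CH:3]=[C:7](c2ccccn2)[CH2:8][C:5]1=[O:4]>>C/[CH:9]=[CH:3]/[C:7](c1ccccn1)=[CH2:8].[C-:5]#[O+:4]`. The step drawn here, read from left to right, is a cheletropic loss of carbon monoxide from a cyclic ketone to a diene. The left side is one molecule, a five-membered carbocyclic ketone with one double bond in its ring. The carbonyl carbon C5 is bonded to O4 and to the ring carbons C9 and C8. C9 carries the methyl group and one hydrogen and is a stereocentre. C8 is a methylene carbon bonded to C5 and C7. C3 bears one hydrogen and is doubly bonded to C7, which carries the pyridine ring through the carbon next to the pyridine nitrogen. The right side is two molecules: an open-chain diene and carbon monoxide. C9-C5 and C8-C5 break. C9-C3 rises to a double bond, drawn with the methyl group and C7 trans across it. C7-C8 rises to a double bond, with C8 as a methylene end. C3-C7 drops to a single bond linking the two double bonds of the diene. C5-O4, double in the ketone, is drawn triple in carbon monoxide, with a formal negative charge on C5 and a formal positive charge on O4. All energies are electronic energies in the gas phase; by reaction energy is meant the difference between the separate, relaxed molecules of the two sides; the geometries come from B3LYP-D3(BJ)/def2-SVP and stay the same at both levels. The reaction energy of this step is 25.7 kcal/mol at M06-2X/def2-TZVP, 27.2 kcal/mol at ωB97M-V/def2-TZVP; the shift is +1.5 kcal/mol. In this class, with 454 steps counted, the median shift is +1.8 kcal/mol and eight of ten fall between +1.0 kcal/mol and +2.6 kcal/mol; among those counted, this step lies inside that span. On a further step of the class, the class's rule gives that step's reaction energy at ωB97M-V/def2-TZVP as the one at M06-2X/def2-TZVP plus 1.8 kcal/mol; 0.8 kcal/mol is the margin (how far that span reaches from its median); such a margin covers the move from one level to the other and says nothing of the error left at the second. On this step: 25.7 kcal/mol plus 1.8 kcal/mol gives 27.5 kcal/mol; the value computed at ωB97M-V/def2-TZVP is 27.2 kcal/mol; the two values lie 0.3 kcal/mol apart, inside the margin.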